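What sits at the reacting atoms can be read straight from the drawing of the reaction: `Br[C:6]#[N+:2][O-:1].C/[CH:7]=[N:3]/c1ccc(Cl)cc1>>C[C@H:7]1[O:1][N:2]=[C:6](Br)[N:3]1c1ccc(Cl)cc1`. The step drawn here, read from left to right, is a 1,3-dipolar cycloaddition of a nitrile oxide to an imine. The nitrile oxide, `[O-:1][N+:2]#[C:6]Br`, is built on the three-atom unit O1, N2 and C6, with a bromine atom on C6 as its one substituent. O1 is a terminal oxygen with a formal negative charge and is bonded to N2 alone. N2, the central atom, has a formal positive charge, a single bond to O1 and a triple bond to C6, and it bears no group of its own. The imine, `C/[CH:7]=[N:3]/c1ccc(Cl)cc1`, has a double bond between C7 and N3, drawn with E geometry. C7 bears a methyl group and a hydrogen atom. N3 bears a para-chlorophenyl ring, in which the chlorine stands on the ring carbon opposite the one bonded to N3.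

Two new bonds link the two molecules, each joining an end of the nitrile oxide to an end of the imine. C6-N3 forms between the carbon end and the imine nitrogen, and O1-C7 forms between the oxygen end and the imine carbon. C6-N2 drops to a double bond. N3-C7 drops to a single bond. Every atom of both molecules is kept, so the drawn change is a pure addition.

The product, `C[C@H:7]1[O:1][N:2]=[C:6](Br)[N:3]1c1ccc(Cl)cc1`, holds a new ring of five atoms, made up of O1, N2, C6, N3 and C7, and it has no formal charges. C6 keeps its bromine and now has a double bond to N2. N3 has single bonds to C6, C7 and the aryl ring. C7 now bears O1 as well as its methyl group and hydrogen atom, which makes it a stereocentre, drawn here as one enantiomer. In this class two molecules meet at the saddle point; level, geometries and harmonic frequencies: B3LYP-D3(BJ)/def2-SVP; ideal gases, 298.15 K, 1 atm each; barriers count from the separated molecules. The Gibbs free energy of activation is the electronic barrier plus the changes in zero-point energy and thermal enthalpy, plus the entropy term, which is minus the temperature times the change in entropy. This reaction's barrier: 3.1 kcal/mol in electronic energy, 16.0 kcal/mol in free energy; the correction is +12.9 kcal/mol. By itself the entropy term is +13.0 kcal/mol: two molecules that moved freely are one unit at the saddle point, and that motion is now vibration. 57 reactions counted for the class: a median correction of +13.4 kcal/mol, four in five between +11.7 kcal/mol and +14.5 kcal/mol; here it lies inside that range. What to try on a further reaction of the class: add 13.4 kcal/mol, allow a margin of 1.7 kcal/mol; at least four cases in five stayed inside that. For this reaction the sum is 16.5 kcal/mol, the computed barrier 16.0 kcal/mol: a gap of 0.5 kcal/mol, inside the margin.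

How often such an estimate holds was counted on some computed cases of the class; for further cases it may hold less often.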